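All right, let us put the step on the board: `COC(=O)C[C:5]1=[CH:3][CH2:1]N(C(C)=O)[CH2:6]1>>COC(=O)C[c:5]1[cH:3][cH:1]n(C(C)=O)[cH:6]1.[H][H]`. On the left we read a five-membered ring with one nitrogen. The nitrogen carries the acetyl group, and its two ring neighbours are C1 and C6. C1 holds H1 and C6 holds H6. C3 sits next to C1, C5 sits next to C6, and those two are joined by the C3-C5 double bond. C5 also bears the side chain that ends in the methyl ester. As drawn, from left to right, this step is a loss of dihydrogen from a five-membered ring (a 1,4-elimination across the ring). Three bonds are made or broken: H1-H6 forms, while H1-C1 and C6-H6 break.

What would we say from these structures alone? The forecaster reasoned that six electrons would shift around the ring in an allowed process, so a single cyclic transition state should carry the step in one stage with no intermediate. It reasoned that two strong carbon-hydrogen bonds would be cut while only one bond between the hydrogens would form. It expected the two ring carbons to have to flatten as well. It thought that the acetyl group would pull the nitrogen lone pair toward its carbonyl oxygen, and it expected the gain from the new ring to come too late to ease the saddle much. The forecaster concluded that the saddle would be costly to reach. The forecaster argued that the carbon-hydrogen bonds would have to lengthen before the two hydrogens came close enough to bond. It expected C6-H6 to lead, with H1-H6 forming behind it. It pictured a step near thermoneutral over a stiff saddle, and it concluded that the transition state should be central.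

Now we turn to the calculation. Unless something else is named, an energy here is an electronic energy at B3LYP-D3(BJ)/def2-SVP in the gas phase and a barrier is counted from the minimum at the reactant end of the path. Bond orders are Wiberg bond orders in the IAO basis.

We keep our eyes on three bonds as we walk the path. For H1-H6, H1-C1 and C6-H6 on the climb, once 27% of the stretch of the path in which the bonds change lies behind, the electronic energy at B3LYP-D3(BJ)/def2-SVP in the gas phase has come to 54.9 kcal/mol above the minimum at the reactant end of the path; H1-H6 measures 1.25 Å (bond order 0.24), H1-C1 measures 1.42 Å (0.63), C6-H6 measures 1.41 Å (0.63).

Where does the transition state lie? The transition state comes at 37% of the stretch of the path in which the bonds change. The blind forecast that the transition state would be central holds: early or late is judged here by the bond orders: on average the three forming and breaking bonds have come 46% of their way at the transition state (early under 40%, late over 60%), which makes it central; the place on the way, in per cent of the stretch, is a second measure.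

How high is the saddle? The calculation arrives at a barrier that comes to 60.7 kcal/mol above the minimum at the reactant end of the path, in electronic energy at ωB97M-V/def2-TZVP//B3LYP-D3(BJ)/def2-SVP in the gas phase. Beside it stands a barrier that comes to 58.0 kcal/mol above the minimum at the reactant end of the path, in electronic energy at B3LYP-D3(BJ)/def2-SVP in the gas phase. The blind forecast of 48.0 kcal/mol for the barrier in electronic energy above the minimum at the reactant end of the path at B3LYP-D3(BJ)/def2-SVP in the gas phase lies 10.0 kcal/mol under the calculated value.

Do the bonds change one after the other, or all at once? The blind forecast that C6-H6 would change before H1-H6 along the path does not hold: along the path C6-H6 and H1-H6 change together. For the two bonds to carbon, along the path H1-C1 and C6-H6 change together.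

How many stages does the path take? The blind forecast that the path would run in one stage holds: the path runs in one stage.

Now we go over the saddle. How do H1-H6, H1-C1 and C6-H6 stand on the descent? Once 75% of the stretch of the path in which the bonds change lies behind, the electronic energy at B3LYP-D3(BJ)/def2-SVP in the gas phase has come to 40.1 kcal/mol above the minimum at the reactant end of the path; H1-H6 measures 0.78 Å (bond order 0.86), H1-C1 measures 1.92 Å (0.10), C6-H6 measures 1.90 Å (0.10). The point at 75% of that stretch is not the path's end: its energy stands 24.5 kcal/mol above the minimum at the product end of the path. The step comes out with a 15.6 kcal/mol reaction energy between the minima at the two ends of the path, in electronic energy at B3LYP-D3(BJ)/def2-SVP in the gas phase. In electronic energy at this level, the step is more uphill than the near-thermoneutral one that the forecaster pictured.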